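Question: for `c1coc([C:5]2=[CH:9][C@H:7]3O[C@@H:6]2[CH:8]=[CH:3]3)c1>>[CH:3]#[CH:8].c1coc(-[c:5]2[cH:6]o[cH:7][cH:9]2)c1`, which bonds change, what does each reacting atom carry, and what barrier does the step have?

As drawn, from left to right, this step is a retro-Diels-Alder loss of an alkyne from a 7-oxanorbornadiene to a furan.

Answer. The reactant `[CH:3]1=[CH:8][C@H:6]2O[C@@H:7]1[CH:9]=[C:5]2c1ccco1` carries one substituent, a furyl group, joined to C5 through the ring carbon next to the furan oxygen. C5 is an alkene carbon, and its partner in that double bond, C9, carries one hydrogen. C5 is bonded to the bridgehead C6, and C9 is bonded to the bridgehead C7. Each bridgehead carries one hydrogen and is bonded to the bridging oxygen. The other bridge is the double bond C3-C8, with one hydrogen on each of its carbons and no substituent; C8 is bonded to C6, and C3 is bonded to C7. The six carbons C5, C6, C8, C3, C7 and C9 form a six-membered ring, and the oxygen spans C6 and C7.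

Two bonds break, C6-C8 and C7-C3, and each joins a bridgehead to the unsubstituted bridge. That bridge leaves as ethyne, `[CH:3]#[CH:8]`: C3-C8 rises to a triple bond, and each of its carbons keeps its hydrogen. In the other product, `c1coc(-[c:5]2[cH:9][cH:7]o[cH:6]2)c1`, C6-C5 and C9-C7 each rise to a double bond and C5-C9 drops to a single bond. What is new in it is a five-membered furan ring, closed through the former bridging oxygen, with C5 bearing the furyl group and C6, C7 and C9 bearing one hydrogen each.

Gas phase, electronic energies, barriers from the reactant at its lowest located minimum; the geometries come from B3LYP-D3(BJ)/def2-SVP.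

This step's barrier reads 38.0 kcal/mol at B3LYP/def2-SVP and 37.9 kcal/mol at B3LYP-D3(BJ)/def2-SVP, a move by -0.1 kcal/mol.

That move has a median of -0.1 kcal/mol in its class (153 steps computed alike) and runs from -0.5 kcal/mol to +0.7 kcal/mol in eight of ten: this step lies inside that span.

The class's median move, -0.1 kcal/mol, is small: what counts on a next step of this class computed alike is the allowance: the barrier at B3LYP/def2-SVP with the median added came within 0.8 kcal/mol of the barrier at B3LYP-D3(BJ)/def2-SVP in eight of ten or more of these steps.

Held against this step: the sum, 37.9 kcal/mol, lies 0.0 kcal/mol from the barrier at B3LYP-D3(BJ)/def2-SVP, 37.9 kcal/mol: inside the allowance.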